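Nothing here is taken on trust. Begin with the drawing: `COC(=O)[C:2]1=[C:5](C(F)F)[CH2:6][C:3](=O)[O:4][CH2:7]1`. The ester group sits on C2 and the difluoromethyl group sits on C5, and these two carbons share the ring's double bond. C6 is a methylene between C5 and the carbonyl carbon C3. C7 is a methylene between C2 and the ring oxygen O4. What does the drawing demand of these atoms? The reaction as drawn is `COC(=O)[C:2]1=[C:5](C(F)F)[CH2:6][C:3](=O)[O:4][CH2:7]1>>COC(=O)[C:2]([C:5](C(F)F)=[CH2:6])=[CH2:7].O=[C:3]=[O:4]`. C6-C3 breaks and C7-O4 breaks, while C6-C5 and C2-C7 rise to a double bond. C5-C2 drops to a single bond, and O4-C3 rises to a double bond. As drawn, from left to right, this step is a retro-hetero-Diels-Alder loss of carbon dioxide from a 3,6-dihydro-2-pyranone to a diene.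

What should one expect from these structures? The forecaster reasoned that electrons would shift around the ring in a single cyclic transition state, with no intermediate on the way. It concluded that the path should run in one stage. The forecaster judged the ring a stable one and the diene not much better off electronically; it expected the fragmentation to be hard. The forecaster thought C7-O4 the weaker and more polar bond, and it expected C7-O4 to yield first. C6-C3 was thought to be stronger and should follow within the same stage. The forecaster judged the step modestly uphill electronically, and it concluded that the transition state should be central.

Now to the calculation, and to the scale it uses. The level is B3LYP-D3(BJ)/def2-SVP in the gas phase and the energies are given in electronic energy, unless something else is named; a barrier is counted from the minimum at the reactant end of the path. Charges are IAO charges and bond orders are Wiberg bond orders in the IAO basis.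

How long are C6-C3 and C7-O4 near the crest of the path? 51% into the stretch of the path in which the bonds change, the electronic energy at B3LYP-D3(BJ)/def2-SVP in the gas phase stands at 42.6 kcal/mol above the minimum at the reactant end of the path; C6-C3 is 1.84 Å long (bond order 0.54), C7-O4 is 2.07 Å long (0.34). And where exactly is the transition state? The transition state lies at 52% of the stretch of the path in which the bonds change. The blind forecast that the transition state would be central holds: judged by how far the bond changes have come at the transition state, 56% on average (under 40% early, over 60% late), the transition state is central; the per cent of the stretch says where it lies on the way, which is another measure.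

How high is the climb? One figure is a barrier of 47.6 kcal/mol in electronic energy above the minimum at the reactant end of the path at ωB97M-V/def2-TZVP//B3LYP-D3(BJ)/def2-SVP in the gas phase. The path's own figure is a barrier of 42.6 kcal/mol in electronic energy above the minimum at the reactant end of the path at B3LYP-D3(BJ)/def2-SVP in the gas phase. The blind forecast of 45.0 kcal/mol for the barrier in electronic energy above the minimum at the reactant end of the path at B3LYP-D3(BJ)/def2-SVP in the gas phase came out 2.4 kcal/mol too high.

Does either bond run ahead of the other? C7-O4 reaches half of its change at 43% of the stretch of the path in which the bonds change, and C6-C3 reaches half of its change at 54% of that stretch. At the transition state, C6-C3 is less advanced than C7-O4. As for the sequence, the blind forecast that C7-O4 would change before C6-C3 along the path has the numbers leaning for it: they put C7-O4 ahead, though not by enough on every measure for a firm call.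

What remains of C6-C3 and C7-O4 near the close of the stretch? 99% into the stretch of the path in which the bonds change, the electronic energy at B3LYP-D3(BJ)/def2-SVP in the gas phase stands at 20.5 kcal/mol above the minimum at the reactant end of the path; C6-C3 is 2.40 Å long (bond order 0.07), C7-O4 is 2.38 Å long (0.03). At 99% of that stretch the path is not yet at its end: the energy there lies 20.9 kcal/mol above the minimum at the product end of the path. The calculation finds a reaction energy in electronic energy between the minima at the two ends of the path at B3LYP-D3(BJ)/def2-SVP in the gas phase that comes to -0.4 kcal/mol. How many stages does the path run in? The blind forecast that the path would run in one stage holds: the path has a single stage.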